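`COC(=O)[C:1]([C:3](F)=[CH2:2])=[N+:7]=[N-:4]`

C2-N4, C2-C3 and C1-C3 are the bonds to watch in `COC(=O)[C:1]([C:3](F)=[CH2:2])=[N+:7]=[N-:4]>>COC(=O)[C:1]1=[C:3](F)[CH2:2][N:4]=[N:7]1`. The step drawn here, read from left to right, is a 1,5-electrocyclisation of a vinyldiazo compound to a 3H-pyrazole.

What has to be made? C2-N4 forms, and that is the one new link between two atoms that stand apart in the reactant. What has to be broken? Compare the two sides of the arrow and you will find that no atom leaves and that every link of the reactant survives in the product. What changes is the drawn order of some of those links. C2-C3 drops to a single bond. C1-C3 rises to a double bond, and C1-N7 drops to a single bond.

Now let us walk through the reactant, atom by atom. Where is the diazo group? C1 is its carbon, joined to N7, and N7 is joined to N4. As drawn, N7 carries the positive formal charge and N4 the negative one. What else is on C1? It carries the ester group, a methyl ester attached through its carbonyl carbon, and it is bonded to C3. C3 is the inner carbon of the vinyl group and bears a fluorine atom. C2 is the methylene end of that vinyl group, with its two hydrogens, and it is double bonded to C3.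

And the product? The reactant has no ring, and the product has one, of five atoms. Both formal charges are gone. Walk round the ring and you pass C1, C3, C2, N4 and N7, then arrive back at C1. N7-N4 is drawn as a double bond on both sides of the arrow. C2 keeps its two hydrogens and is now bonded to C3 and to N4 by single bonds. C3 keeps its fluorine atom and C1 keeps its ester group, and these two carbons are the ends of the double bond in the ring.

What stands at the reacting atoms, then? N4 bears no substituent, C2 bears two hydrogens, the fluorine atom stands on C3, next to C2, and the ester group stands on C1.

Counted from the minimum at the reactant end of the path, the energies are electronic, at B3LYP-D3(BJ)/def2-SVP in the gas phase; how far a bond has come is measured by the share made of its change in Wiberg bond order from end to end of the path. The barrier comes to 29.4 kcal/mol, the reaction energy to +1.2 kcal/mol. The saddle point in numbers: C2-N4 2.14 Å (bond order 0.47). There the forming bond has come 44% of its way; in its class, 81 steps computed alike, the median is 41% and eight of ten lie between 38% and 43%: this step lies at the upper edge of that span, within a point of its end. Up to a reaction energy of -4.2 kcal/mol, their median, these steps make up the half with the lower reaction energies, with saddle points at a median of 39%; the other half at 42%: in this class the bonds have come less far at the saddle points of the steps with the lower reaction energies; this step is of the half with the higher reaction energies. Taken class by class, 167 classes computed alike: the classes' saddle points lie at a median of 26% in the third with the most downhill median reaction energies (-107.9 kcal/mol to -35.0 kcal/mol), 39% in the middle third, 51% in the third at the uphill end (-7.8 kcal/mol to +38.4 kcal/mol); this step's class, at -4.2 kcal/mol, belongs to the last third; for related steps textbooks know this direction, the more downhill the earlier the saddle point, as the Hammond postulate. On a next step of this step's class allow for 3 points to either side of the class's median: eight of ten or more of its steps lie within that; less far the lower that next step's reaction energy. For steps of this kind the more reliable ωB97M-V/def2-TZVP puts the reaction energy about 7 kcal/mol lower than B3LYP-D3(BJ)/def2-SVP does, which would make it about -6 kcal/mol for this step. In electronic energy the path therefore ends below its start, not above. A path's ends need not be the lowest conformers: between the lowest located minima of the two sides, ωB97M-V/def2-TZVP gives an electronic reaction energy of -1.7 kcal/mol. At ωB97M-V/def2-TZVP the median reaction energy for this step's class would be about -11 kcal/mol in place of -4.2 kcal/mol.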